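The bonds to be made and broken stand in the labelled reaction: `CCO[C@H:7]1[O:5][O:3][O:1][C@@H:6]1C>>C/[CH:6]=[O+:1]\[O-:3].CCO[CH:7]=[O:5]`. As drawn, from left to right, this step is a cycloreversion of a primary ozonide to a carbonyl oxide and a carbonyl compound. The reactant `CCO[C@H:7]1[O:5][O:3][O:1][C@@H:6]1C` is a five-membered ring of three consecutive oxygen atoms and two carbon atoms. O1, O3 and O5 form the oxygen chain, O1 is bonded to C6, O5 is bonded to C7, and C6 is bonded to C7. Every ring bond is drawn single, and the molecule carries no formal charge. C6 bears one hydrogen and a methyl group. C7 bears one hydrogen and an ethoxy group, whose oxygen stands outside the ring and has no bond on the list of changes. Both ring carbons are drawn as stereocentres. Of the five ring bonds, two break: C6-C7, the only carbon-carbon bond of the ring, and O3-O5, one of its two oxygen-oxygen bonds. Cutting these two bonds divides the ring into a three-atom fragment, C6, O1 and O3, and a two-atom fragment, C7 and O5. No bond forms between atoms that were unbonded in the reactant. Instead, C6-O1 rises to a double bond, and O5-C7 rises to a double bond. The three-atom fragment is the carbonyl oxide `C/[CH:6]=[O+:1]\[O-:3]`, in which O1 bears a formal positive charge and O3 a formal negative charge; the methyl group on C6 and O3 are drawn cis across the new double bond. The two-atom fragment is ethyl formate `CCO[CH:7]=[O:5]`, in which O5 is the neutral carbonyl oxygen on C7. B3LYP-D3(BJ)/def2-SVP, gas phase, for energies, geometries and harmonic frequencies alike; in this class one molecule passes through the saddle point, and both barriers count from the reactant at its lowest located minimum. Zero-point energy is what a molecule's vibrations keep at absolute zero; a barrier takes in its change from starting point to saddle point. In electronic energy 11.7 kcal/mol, with zero-point energy 10.1 kcal/mol: this reaction's correction comes to -1.6 kcal/mol. 32 reactions counted for the class: a median correction of -2.0 kcal/mol, four in five between -2.3 kcal/mol and -1.8 kcal/mol. For a further reaction of the class: its electronic barrier less 2.0 kcal/mol, margin 0.3 kcal/mol: enough in at least four of five counted reactions. 11.7 kcal/mol less 2.0 kcal/mol leaves 9.7 kcal/mol; computed: 10.1 kcal/mol; the gap, 0.4 kcal/mol, lies outside the margin.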